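What can a careful reader claim before any energy exists? Only what the drawing holds, and the drawing begins here: `C[C:8]#[N+:9][CH2-:4].C1COC([C:6]#[N:5])O1>>C[C:8]1=[N:9][CH2:4][N:5]=[C:6]1C1OCCO1`. On one side stands `[CH2-:4][N+:9]#[C:8]C`, the same molecule in all four members. Its methylene end C4 is joined to N9, and N9 is triply bonded to C8, which carries a methyl group. On the other side stands a cyano group, N5 triply bonded to C6, and C6 carries the group that varies. Two bonds form in the same step, C8-C6 and C4-N5. The product as drawn holds a five-membered ring.

What differs from member to member? The group on C6, and nothing else in the drawing. The four cyano compounds are `[N:5]#[C:6]C1OCCO1`, `[N:5]#[C:6]c1cccc(Cl)c1`, `CCC[C:6]#[N:5]` and `COC[C:6]#[N:5]`. In the 1,3-dioxolan-2-yl member, C6 is bonded to a ring carbon that carries two oxygens. In the 3-chlorophenyl member, C6 is bonded to a carbon of a benzene ring, with chlorine two ring bonds from that carbon. In the propyl member, C6 starts a chain of three carbons, with hydrogen as the only other element in the group. In the methoxymethyl member, C6 is bonded to a methylene carbon that bears one oxygen.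

The drawings allow two groupings. The 1,3-dioxolan-2-yl and methoxymethyl members have oxygen one atom from C6; the 3-chlorophenyl and propyl members have none there. Cutting across this, three members attach C6 to a carbon with four single bonds, and the 3-chlorophenyl member attaches it to a carbon of the benzene ring.

Does oxygen at that position go with one part of the barrier scale? Does the attached benzene ring? Those questions need energies, and unless something else is named, an energy here is an electronic energy at ωB97M-V/def2-TZVP on geometries from B3LYP-D3(BJ)/def2-SVP in the gas phase, and a barrier is counted from the separated molecules. How high, then, does the calculation put each climb? In rising order of the barrier in electronic energy above the separated molecules at ωB97M-V/def2-TZVP//B3LYP-D3(BJ)/def2-SVP in the gas phase: the 1,3-dioxolan-2-yl member, 3.2 kcal/mol; the methoxymethyl member, 5.1 kcal/mol; the 3-chlorophenyl member, 6.6 kcal/mol; the propyl member, 8.8 kcal/mol. A sceptic also wants the width of that scale: the four barriers cover a range of 5.6 kcal/mol between the lowest and the highest value of the barrier in electronic energy above the separated molecules at ωB97M-V/def2-TZVP//B3LYP-D3(BJ)/def2-SVP in the gas phase in the series.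

A height leaves open what the atoms are doing at the top of the climb. What else can be set beside it? Geometry comes next, and the question is plain: how wide is each gap between the atoms that are about to bond? In rising order of the length of C8-C6 at the transition state: the 1,3-dioxolan-2-yl member, 2.19 Å; the propyl member, 2.23 Å, and the methoxymethyl member, 2.24 Å, and the 3-chlorophenyl member, 2.25 Å, about the same. Across the gap at N5, in rising order of the length of C4-N5 at the transition state: the methoxymethyl member, 2.41 Å, and the propyl member, 2.42 Å, and the 3-chlorophenyl member, 2.43 Å, about the same; the 1,3-dioxolan-2-yl member, 2.56 Å.

Distance is one measure of a forming bond, and bond order is another. Bond orders are Wiberg bond orders in the IAO basis, at B3LYP-D3(BJ)/def2-SVP. Where on the path does the saddle point stand? The transition state is early in all four members. As for the pair of new bonds, the two forming bonds have made 22% of their change in bond order on average at the transition state of the 1,3-dioxolan-2-yl member, and the two forming bonds have made 24% of their change in bond order on average at the transition state of the propyl member. For the remaining two groups, the two forming bonds have made 24% of their change in bond order on average at the transition state of the methoxymethyl member, and the two forming bonds have made 23% of their change in bond order on average at the transition state of the 3-chlorophenyl member.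

How evenly do the two bonds change in each member? In rising order of the synchronicity at the transition state: the 1,3-dioxolan-2-yl member, 0.77; the propyl member, 0.84, and the 3-chlorophenyl member, 0.85, and the methoxymethyl member, 0.87, about the same.

One quantity is still unchecked, and it needs no saddle point at all: just the relaxed molecules on each side of the arrow. Now the reaction energies. In rising order of the reaction energy in electronic energy between the separate, relaxed molecules of the two sides at ωB97M-V/def2-TZVP//B3LYP-D3(BJ)/def2-SVP in the gas phase: the 1,3-dioxolan-2-yl member, -70.8 kcal/mol; the methoxymethyl member, -67.7 kcal/mol; the 3-chlorophenyl member, -66.3 kcal/mol; the propyl member, -64.4 kcal/mol. Does the reaction energy go along with the barrier in these four members? Among the four members, the reaction energy between the separate, relaxed molecules of the two sides rises with the barrier in electronic energy above the separated molecules at ωB97M-V/def2-TZVP//B3LYP-D3(BJ)/def2-SVP in the gas phase.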